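One bond has to be made and one has to be broken in `CCC/[CH:1]=[CH:9]\[CH2:5][O:4][C:7]#[N:3]>>CCC[C@H:1]([CH:9]=[CH2:5])[N:3]=[C:7]=[O:4]`: N3-C1 forms and O4-C5 breaks. I read the left side. C5 is a methylene carbon bonded to O4. O4 is bonded to C7, and C7 holds N3 by a triple bond. C1 and C9 share the double bond, and C1 carries the propyl chain. C9 also bonds to C5. So N3 at one end and C1 at the other are the atoms that must meet.

I read the right side. C1 now holds N3, the propyl chain and C9. C5-C9 rises to a double bond. C9-C1 drops to a single bond. C7-O4 rises to a double bond. N3-C7 is drawn triple on the left and double on the right. The step drawn here, read from left to right, is a [3,3]-sigmatropic rearrangement of an allylic cyanate or thiocyanate to an isocyanate or isothiocyanate.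

I commit to the chain of atoms: C1, C9, C5, O4, C7, N3. At the saddle point these reacting atoms form a ring of six atoms. The saddle point and the minima on both sides were optimised at B3LYP-D3(BJ)/def2-SVP in the gas phase. Every other level here is a single point on those geometries.

My questions are plain. How high is the barrier at the level of the geometry? How far does the product lie below the reactant? What does each other level give for those two numbers?

Unless something else is named, an energy here is an electronic energy at B3LYP-D3(BJ)/def2-SVP in the gas phase, and a barrier is counted from the reactant at its lowest located minimum. I start at the geometry's own level. The calculation gives a 15.1 kcal/mol barrier at B3LYP-D3(BJ)/def2-SVP in the gas phase, in electronic energy, above the reactant at its lowest located minimum. The step as a whole carries a -29.9 kcal/mol reaction energy at B3LYP-D3(BJ)/def2-SVP in the gas phase, in electronic energy, between the reactant and the product, each at its lowest located minimum.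

Next I keep the functional and swap the basis set. On those geometries I now get a 13.6 kcal/mol barrier at B3LYP-D3(BJ)/6-31G(d)//B3LYP-D3(BJ)/def2-SVP in the gas phase, in electronic energy, above the reactant at its lowest located minimum. How far is that from the number I started with? Going from B3LYP-D3(BJ)/def2-SVP to B3LYP-D3(BJ)/6-31G(d)//B3LYP-D3(BJ)/def2-SVP, in electronic energy in the gas phase, lowers the barrier, counted from the reactant at its lowest located minimum, by 1.5 kcal/mol. The reaction energy here stands as a -27.0 kcal/mol reaction energy at B3LYP-D3(BJ)/6-31G(d)//B3LYP-D3(BJ)/def2-SVP in the gas phase, in electronic energy, between the reactant and the product, each at its lowest located minimum.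

Now I keep the basis set of the geometry and swap the functional. On the same geometries I find an 18.4 kcal/mol barrier at PBE0-D3(BJ)/def2-SVP//B3LYP-D3(BJ)/def2-SVP in the gas phase, in electronic energy, above the reactant at its lowest located minimum. I want the gap again. Going from B3LYP-D3(BJ)/def2-SVP to PBE0-D3(BJ)/def2-SVP//B3LYP-D3(BJ)/def2-SVP, in electronic energy in the gas phase, raises the barrier, counted from the reactant at its lowest located minimum, by 3.3 kcal/mol. For the whole step I write down a -31.8 kcal/mol reaction energy at PBE0-D3(BJ)/def2-SVP//B3LYP-D3(BJ)/def2-SVP in the gas phase, in electronic energy, between the reactant and the product, each at its lowest located minimum.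

Last, I stay with that functional and take the remaining basis set. Here I read a 16.0 kcal/mol barrier at PBE0-D3(BJ)/def2-TZVP//B3LYP-D3(BJ)/def2-SVP in the gas phase, in electronic energy, above the reactant at its lowest located minimum. Once more I ask for the gap. Going from B3LYP-D3(BJ)/def2-SVP to PBE0-D3(BJ)/def2-TZVP//B3LYP-D3(BJ)/def2-SVP, in electronic energy in the gas phase, moves the barrier, counted from the reactant at its lowest located minimum, by 0.9 kcal/mol, which counts as about the same. For the whole step I note a -29.8 kcal/mol reaction energy at PBE0-D3(BJ)/def2-TZVP//B3LYP-D3(BJ)/def2-SVP in the gas phase, in electronic energy, between the reactant and the product, each at its lowest located minimum.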